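Notes for later. The forecaster could see the two structures, the bonds that change, the level and the medium. It could see no number of the calculation.

The step as drawn: `[Cl:1][C:8][Cl:7].Fc1cccc([C:5]#[C:9]C(F)(F)F)c1>>Fc1cccc([C:5]2=[C:9](C(F)(F)F)[C@:8]2([Cl:1])[Cl:7])c1`. The step drawn here, read from left to right, is an addition of a singlet carbene to an alkyne (a cyclopropene forms). Partner A is `[Cl:1][C:8][Cl:7]`, which bears Cl1, Cl7 and C8, and partner B is `Fc1cccc([C:5]#[C:9]C(F)(F)F)c1`, which bears C5 and C9. C8 bears both chlorines, C5 bears the fluorophenyl ring and C9 bears the trifluoromethyl group. The bonds that form are C8-C5 and C8-C9. C5-C9 is drawn triple on the left and double on the right. The product holds a three-membered ring.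

The forecaster pictured C8 as an electrophile that would seek the more electron-rich end of the triple bond. It reasoned that the trifluoromethyl group would drain electron density from C9, but was probably mistaken to take C9 for the electron-poor end, which in such an alkyne is usually C5. The aryl ring on C5 should withdraw much less and could stabilise positive charge, so in the forecaster's view the carbene should lean toward C5, but the charge argument is mistaken: stabilising positive charge on C5 favours electrophilic attack at C9. The forecaster expected C8-C5 to be the shorter, more developed bond at the transition state and C8-C9 to be clearly longer. It reasoned that an alkyne should react more sluggishly than an alkene because its pi bond would be stronger. The trifluoromethyl group was expected to deactivate the alkyne further toward an electrophile. The forecaster concluded that the barrier should stand above that of a simple alkene. It also concluded that the transition state would be early, with both forming bonds still long and the triple bond hardly stretched.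

Now the calculation. The saddle point has a single imaginary frequency of 241i cm-1, and the path has a single stage. The optimised structure has C8-C5 at 2.20 Å at the transition state. The forecast of 2.25 Å for C8-C5 is 0.05 Å longer than the calculated value and counts as a hit. For the other forming bond the structure has C8-C9 at 2.64 Å. The forecast of 2.65 Å for C8-C9 is 0.01 Å longer than the calculated value and counts as a hit. For comparison, the closed ring has C8-C5 at 1.47 Å at the product end of the path and C8-C9 at 1.45 Å.

How far have the bonds come at the saddle point? By bond order is meant the Wiberg bond order in the IAO basis, by charge the IAO charge. The structure has C8-C5 with a bond order of 0.26 at the transition state and C8-C9 with a bond order of 0.21, next to C5-C9 with a bond order of 2.46. On the carbene side there are Cl1-C8 with a bond order of 1.24 and C8-Cl7 with a bond order of 1.25. C8-C5 stands at 26% of its change in bond order, and C8-C9 stands at 20% of its change in bond order. That saddle point comes with a synchronicity of 0.88 at the transition state. The two forming bonds have made 23% of their change in bond order on average at the transition state. The blind forecast that the transition state would be early holds: the transition state is early.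

Next, the electronic side and the energies. The level is B3LYP-D3(BJ)/def2-SVP in the gas phase and the energies are given in electronic energy, unless something else is named; a barrier is counted from the complex of the two partners. For the separated partners, the gap from the HOMO of partner A to the LUMO of partner B at B3LYP-D3(BJ)/def2-SVP, 5.2 eV, is larger than the gap from the HOMO of partner B to the LUMO of partner A at B3LYP-D3(BJ)/def2-SVP, 3.9 eV. At the saddle point, partner A has taken up 0.06 e of charge at the transition state, and partner B has given up 0.06 e of charge at the transition state.

What does it cost to bring the partners into shape? In the calculation, the electronic distortion energy of partner B at B3LYP-D3(BJ)/def2-SVP in the gas phase, 5.0 kcal/mol, is larger than that of partner A, 0.1 kcal/mol. Against that cost stands an electronic interaction energy of -5.7 kcal/mol between the two distorted partners at the transition state at B3LYP-D3(BJ)/def2-SVP in the gas phase. Across the whole step the calculation has a -67.9 kcal/mol reaction energy in electronic energy between the minima at the two ends of the path at B3LYP-D3(BJ)/def2-SVP in the gas phase.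

Last comes the climb. A single-point check on the same structures gives a 7.5 kcal/mol barrier in electronic energy above the complex of the two partners at M06-2X/6-311+G(d,p)//B3LYP-D3(BJ)/def2-SVP in the gas phase. A second check gives a 5.9 kcal/mol barrier in electronic energy above the complex of the two partners at B3LYP/6-31G(d)//B3LYP-D3(BJ)/def2-SVP in the gas phase. A third gives a 3.7 kcal/mol barrier in electronic energy above the complex of the two partners at B3LYP-D3(BJ)/6-31G(d)//B3LYP-D3(BJ)/def2-SVP in the gas phase. The climb on the optimised structures themselves comes out as a 5.7 kcal/mol barrier in electronic energy above the complex of the two partners at B3LYP-D3(BJ)/def2-SVP in the gas phase. The blind forecast of 9.5 kcal/mol for the barrier in electronic energy above the complex of the two partners at B3LYP-D3(BJ)/def2-SVP in the gas phase lies 3.8 kcal/mol over the calculated value.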